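Which bonds have to be broken and which have to be made in `[CH:6]1=[CH:1][CH2:7][N:4]=[N:5][CH2:2]1>>[CH:6]([CH:1]=[CH2:7])=[CH2:2].[N:4]#[N:5]`? The step drawn here, read from left to right, is a retro-Diels-Alder loss of dinitrogen from a 3,6-dihydropyridazine to a diene. Start with the two bonds that go, C7-N4 and C2-N5: each ties a ring carbon to a ring nitrogen, and both break in this step. And what do you have to make? Look at the right-hand side and you will find that no bond forms between atoms that were unbonded on the left: every bond of the products joins atoms already bonded in the reactant. The rest of the change lies in bond orders. C7-C1 rises to a double bond. C6-C2 rises to a double bond. C1-C6 drops to a single bond. N4-N5 rises to a triple bond.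

Now take the molecules one at a time. What is the reactant? It is `C1=CCN=NC1`, a six-membered ring, and you can follow it with its labels in `[CH:6]1=[CH:1][CH2:7][N:4]=[N:5][CH2:2]1`. Go round from C6: a double bond to C1, a single bond to C7, a single bond to N4, a double bond to N5, a single bond to C2, and a single bond back to C6. What comes out? One product is the diene `[CH2:2]=[CH:6][CH:1]=[CH2:7]`, an open chain of four carbons that runs C2, C6, C1, C7, with a double bond at each end and a single bond in the middle. The other is dinitrogen, `[N:4]#[N:5]`, which holds N4 and N5 and no carbon.

What sits on the reacting atoms? Hydrogen, and nothing else. C7 and C2 are methylene carbons with two hydrogens each, and each stands between a ring nitrogen and a carbon of the ring double bond. C1 and C6 bear one hydrogen each. N4 and N5 bear none. The methylene carbons keep their hydrogens and become the two ends of the diene, with C1 and C6 as its inner carbons. Walk the drawn ring from N4 through C7 and from N5 through C2, and you meet the same kinds of atom with the same hydrogens on both routes. All six ring atoms take part in the change of bonds: the four carbons leave as one molecule and the two nitrogens as the other.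

At B3LYP-D3(BJ)/def2-SVP in the gas phase: electronic energies, counted from the minimum at the reactant end of the path; a bond's progress is the share made of its change in Wiberg bond order between the path's two ends. This step's barrier is 9.3 kcal/mol and its reaction energy -30.9 kcal/mol. The saddle point has C7-N4 at 1.83 Å (bond order 0.59) and C2-N5 at 1.83 Å (bond order 0.59). On the mean the two breaking bonds have come 38% of their way at the saddle point; the 274 steps of its class computed alike show a median of 38%, eight of ten between 35% and 41%: this step lies inside that span. These steps split at their median reaction energy, -31.5 kcal/mol: the more downhill half has its saddle points at a median of 38%, the other half at 39%: within a point of each other: in this class the two halves do not part; this step is of the less downhill half. The 87 classes computed alike, cut in three by their median reaction energies: in the most downhill third (-107.9 kcal/mol to -31.5 kcal/mol) the classes' saddle points lie at a median of 27%, in the middle third at 39%, in the third at the uphill end (-9.5 kcal/mol to +39.7 kcal/mol) at 51%; this step's class, at -31.5 kcal/mol, is of the first third; for related steps textbooks know this direction, the more downhill the earlier the saddle point, as the Hammond postulate. Eight of ten or more of the steps of this step's class keep within 3 points of its median; allow for as much on a next step of the class.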